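`CCC[C@H:3]1[CH2:1][C:7](=O)[O:2]1>>CCC[CH:3]=[CH2:1].O=[C:7]=[O:2]`

`O=[C:7]1[CH2:1][C@H:3](c2ccc(C(F)(F)F)cc2)[O:2]1>>O=[C:7]=[O:2].FC(F)(F)c1ccc([CH:3]=[CH2:1])cc1`

As drawn, from left to right, either reaction is a loss of carbon dioxide from a beta-lactone ([2+2] cycloreversion to an alkene).

What stays the same in both reactions is the ring. Each reactant is a four-membered lactone, built from three carbons and one oxygen, with a carbonyl oxygen outside the ring. Going round the ring, C3 is bonded to C1, C1 to C7, C7 to O2, and O2 back to C3. C7 is the carbonyl carbon, C1 is a methylene carbon, and C3 is the carbon that bears a hydrogen and the varied group. In the propyl member and in the 4-(trifluoromethyl)phenyl member alike, two ring bonds break: C1-C7 and C3-O2. Of the two ring bonds that remain, C1-C3 rises to a double bond and O2-C7 rises to a double bond. The one group that is changed sits directly on C3, an atom of the breaking C3-O2 bond. In the propyl member, C3 carries an unbranched chain of three carbons. In the 4-(trifluoromethyl)phenyl member, C3 carries a benzene ring, with the trifluoromethyl group further off at the para position of that ring. The products of each reaction are carbon dioxide, which holds C7, O2 and the carbonyl oxygen, and a terminal alkene with C1 as its methylene end and C3 bearing the varied group.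

The geometries come from B3LYP-D3(BJ)/def2-SVP for both kinds of energy, the harmonic frequencies from the same level; at 1.0 kcal/mol or less a gap counts as too close to call; both members' barriers are counted from the reactant at its lowest located minimum; all barriers here come from one level, B3LYP-D3(BJ)/def2-SVP, in the gas phase; zero-point-corrected means that the zero-point energy of the harmonic vibrations is added to the electronic energy.

The propyl member's barrier stands at 36.0 kcal/mol and the 4-(trifluoromethyl)phenyl member's at 33.7 kcal/mol in electronic energy; the 4-(trifluoromethyl)phenyl member's is the lower by 2.3 kcal/mol.

In the zero-point-corrected energy the calculation gives 33.2 kcal/mol for the propyl member and 31.3 kcal/mol for the 4-(trifluoromethyl)phenyl member: the two lie 1.9 kcal/mol apart, and the 4-(trifluoromethyl)phenyl member has the lower barrier.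

With the change of the kind of energy the propyl member's barrier moves by -2.8 kcal/mol and the 4-(trifluoromethyl)phenyl member's by -2.4 kcal/mol; with its sign, as the 4-(trifluoromethyl)phenyl member's barrier less the propyl member's, the gap reads -2.3 kcal/mol and then -1.9 kcal/mol: a move of 0.4 kcal/mol.

With 196 pairs of 106 reactions of this class counted, the sizes of the moves have these medians: 2.5 kcal/mol for a barrier, 0.2 kcal/mol for a gap; for eight of ten gaps the move is 0.3 kcal/mol or less; among the 151 pairs with a called gap in electronic energy the order is the same in the zero-point-corrected energy for 145, the other way round for none and too close to call for 6; the count holds this pair too.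

For a further pair of this class, the gap in electronic energy carries over to the zero-point-corrected energy as it is, within 0.3 kcal/mol in eight cases of ten; a barrier by itself moves by 2.5 kcal/mol in the median, at least twice as far as a gap (0.2 kcal/mol); how true the harmonic treatment is lies outside these numbers.

Worked on this pair: a move of 0.4 kcal/mol, beyond the 0.3 kcal/mol that eight of ten keep; the pair's order holds: the 4-(trifluoromethyl)phenyl member has the lower barrier in electronic energy and in the zero-point-corrected energy.

How often such an estimate holds was counted on some computed cases of the class; for further cases it may hold less often.

Outside that comparison, on the same geometries, the more reliable ωB97M-V/def2-TZVP gives electronic barriers of 40.5 kcal/mol for the propyl member and 40.7 kcal/mol for the 4-(trifluoromethyl)phenyl member. By those values the two barriers are too close to rank. With zero-point energy, by the same corrections as above, they become 37.7 kcal/mol for the propyl member and 38.3 kcal/mol for the 4-(trifluoromethyl)phenyl member, so there the two barriers are too close to rank.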